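At the reactant end of the path, before any bond has started to change, there is a single molecule, and the whole step as drawn runs `CO[C:7]1=[C:2]([N+](=O)[O-])[C@H:9]2CC[C@@H:4]1[C:6]2=[O:5]>>CO[C:7]1=[CH:4]CC[CH:9]=[C:2]1[N+](=O)[O-].[C-:6]#[O+:5]`.

The step drawn here, read from left to right, is a cheletropic loss of carbon monoxide from a cyclic ketone to a diene.

What is the reactant? The ketone `CO[C:7]1=[C:2]([N+](=O)[O-])[C@H:9]2CC[C@@H:4]1[C:6]2=[O:5]` is a bridged bicycle with two bridgehead carbons, C9 and C4, each bearing one hydrogen. The carbonyl carbon C6 is a bridge of a single atom between them. Two further bridges of two carbons each join the same bridgeheads: one is a pair of methylene groups, the other is the C2-C7 double bond. These two longer bridges and the bridgeheads make up a six-membered ring. C6 closes two five-membered rings across it, one through C2 and C7, the other through the methylene groups.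

What sits on and beside the reacting atoms? C7 bears a methoxy group and C2 bears a nitro group. C2 is bonded to C9, and C7 is bonded to C4, so each bridgehead has a different neighbour: C9 stands next to the carbon with the nitro group, C4 next to the carbon with the methoxy group. Each bridgehead also has a methylene group as its neighbour. C6 carries nothing but O5 and its two ring bonds.

Which bonds break? Two do: C9-C6 and C4-C6. Their loss frees C6 with O5 as carbon monoxide, `[C-]#[O+]`. No new bond joins two atoms that were apart in the reactant.

What becomes of the bonds that stay? C9-C2 rises to a double bond. C7-C4 rises to a double bond. C2-C7 drops to a single bond. C6-O5 is a double bond in the ketone and a triple bond in carbon monoxide.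

What is left behind? The six-membered ring stays as the diene `CO[C:7]1=[CH:4]CC[CH:9]=[C:2]1[N+](=O)[O-]`. C2 and C7 are its inner carbons and still bear the nitro and methoxy groups. C9 and C4 are its outer carbons, each with its one hydrogen, and the two methylene groups link them. One molecule has become two.

A bond's progress is the share made of its change in Wiberg bond order from end to end of the path; the energies, electronic, in the gas phase, at B3LYP-D3(BJ)/def2-SVP, count from the minimum at the reactant end of the path. The barrier comes to 34.9 kcal/mol, the reaction energy to +9.3 kcal/mol. The saddle point in numbers: C9-C6 1.99 Å (bond order 0.45) and C4-C6 2.27 Å (bond order 0.30).

At the saddle point the two breaking bonds have come 59% of their way on the mean; its class, 333 steps computed alike, has a median of 58%, with eight of ten from 56% to 60%: this step lies at the upper edge of that span, within a point of its end. These steps split at their median reaction energy, +28.4 kcal/mol: the less uphill half has its saddle points at a median of 57%, the other half at 58%: within a point of each other: in this class the two halves do not part; this step is of the less uphill half. Its class beside two others computed alike, in the order of their median reaction energies; each gives that median and the median of how far the bonds have come at the saddle points: 67 steps of the kind a diimide reduction of an alkyne: -89.5 kcal/mol, 15%; 53 steps of the kind a [2+2] cycloaddition of a ketene with an alkene to a cyclobutanone: -28.4 kcal/mol, 41%; this step's own class, 333 steps: +28.4 kcal/mol, 58%. Eight of ten or more of the steps of this step's class keep within 2 points of its median; allow for as much on a next step of the class.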